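Two bonds have to form and one has to break in `Fc1cccc(C[C:4]#[CH:7])c1.C[B:3](C)[Cl:2]>>C[B:3](C)/[CH:7]=[C:4](/Cc1cccc(F)c1)[Cl:2]`: C7-B3 and C4-Cl2 are the new bonds, and B3-Cl2 is lost. As drawn, from left to right, this step is a haloboration of an alkyne, boron and the halogen adding to one side over four centres.

Read from the structures, C7 is the terminal alkyne carbon and still carries its hydrogen, while C4 carries the methylene link to the fluorinated ring. Boron starts with two methyl groups and the chlorine. In the product it keeps both methyl groups and is bonded to C7, and the chlorine is bonded to C4. C7 and C4 remain bonded to each other, joined by a double bond as the product is drawn.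

Several matters remain open about the saddle point that connects these two ends. How high is it? How much does that height depend on the level of theory applied to one fixed set of geometries? And what does a continuum solvent do to it?

A height needs a convention: what follows is electronic energy at ωB97M-V/def2-TZVP on geometries from B3LYP-D3(BJ)/def2-SVP in the gas phase, with each barrier counted from the complex of the two partners, wherever nothing else is named. For this saddle point the calculation finds a 20.8 kcal/mol barrier above the complex of the two partners, in electronic energy at ωB97M-V/def2-TZVP//B3LYP-D3(BJ)/def2-SVP in the gas phase. That figure is one entry in a series. Level after level on the same structures (the saddle point and the minima on both sides, from B3LYP-D3(BJ)/def2-SVP), the barrier in electronic energy above the complex of the two partners in the gas phase reads 18.8 kcal/mol at B3LYP-D3(BJ)/def2-SVP, 21.8 kcal/mol at M06-2X/6-31G(d), 21.4 kcal/mol at ωB97X-D/def2-SVP, 23.0 kcal/mol at ωB97X-D/def2-TZVP and 20.8 kcal/mol at ωB97M-V/def2-TZVP.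

Each entry can also be read against the level that supplied the geometries. Set against B3LYP-D3(BJ)/def2-SVP, M06-2X/6-31G(d)//B3LYP-D3(BJ)/def2-SVP raises the barrier, counted from the complex of the two partners, by 3.0 kcal/mol; both barriers are in electronic energy in the gas phase. Next, set against B3LYP-D3(BJ)/def2-SVP, ωB97X-D/def2-SVP//B3LYP-D3(BJ)/def2-SVP raises the barrier, counted from the complex of the two partners, by 2.6 kcal/mol; both barriers are in electronic energy in the gas phase. The third comparison runs the same way: set against B3LYP-D3(BJ)/def2-SVP, ωB97X-D/def2-TZVP//B3LYP-D3(BJ)/def2-SVP raises the barrier, counted from the complex of the two partners, by 4.2 kcal/mol; both barriers are in electronic energy in the gas phase.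

Four continuum treatments remain, two for each of two solvents. At B3LYP-D3(BJ)/def2-SVP, in electronic energy, a conductor-like polarizable continuum model of toluene in place of the gas phase lowers the barrier, counted from the complex of the two partners, by 1.8 kcal/mol. In the same solvent, at B3LYP-D3(BJ)/def2-SVP, in electronic energy, the SMD (solvation model based on density) continuum model of toluene in place of the gas phase lowers the barrier, counted from the complex of the two partners, by 2.2 kcal/mol. Turning to the second solvent, at B3LYP-D3(BJ)/def2-SVP, in electronic energy, a conductor-like polarizable continuum model of acetonitrile in place of the gas phase lowers the barrier, counted from the complex of the two partners, by 3.6 kcal/mol. Its other model completes the set: at B3LYP-D3(BJ)/def2-SVP, in electronic energy, the SMD (solvation model based on density) continuum model of acetonitrile in place of the gas phase lowers the barrier, counted from the complex of the two partners, by 4.0 kcal/mol.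

Where does the step lead? The path ends at the drawn product, with boron and chlorine on the two former alkyne carbons. The step has a reaction energy that comes to -9.5 kcal/mol between the minima at the two ends of the path, in electronic energy at B3LYP-D3(BJ)/def2-SVP in the gas phase. The same path shows a reaction energy that comes to -7.4 kcal/mol between the minima at the two ends of the path, in electronic energy at ωB97M-V/def2-TZVP//B3LYP-D3(BJ)/def2-SVP in the gas phase.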